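Phenyl at one end of the ylide, acetyl on one alkyne carbon: those are the groups that stand out at the reacting atoms in `C/[N+:8]([CH2-:2])=[CH:3]\c1ccccc1.CC(=O)[C:7]#[CH:6]>>CC(=O)[C:7]1=[CH:6][C@H:3](c2ccccc2)[N:8](C)[CH2:2]1`. As drawn, from left to right, this step is a 1,3-dipolar cycloaddition of an azomethine ylide to an alkyne.

Start with the ylide, `C/[N+:8]([CH2-:2])=[CH:3]\c1ccccc1`. Its reacting stretch is C2, N8 and C3. C2 is a methylene end with two hydrogens and a formal negative charge. N8 carries the formal positive charge and a methyl group, and it is double-bonded to C3. C3 has one hydrogen and the phenyl group, attached directly. Now the alkyne, `CC(=O)[C:7]#[CH:6]`. Its triple bond lies between C6 and C7. C6 is the terminal carbon and bears one hydrogen. C7 bears the acetyl group, with the carbonyl carbon bonded straight to it. Each partner therefore has two unlike ends: the methylene carbon and the phenyl-bearing carbon on the ylide, the hydrogen-bearing carbon and the acetyl-bearing carbon on the alkyne.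

The drawn pairing joins C3 to C6 and C2 to C7. Two bonds form: C3-C6 is a new bond, and C2-C7 is a new bond. C3-N8 drops to a single bond, and C6-C7 drops to a double bond. The right-hand side of the drawing, `CC(=O)[C:7]1=[CH:6][C@H:3](c2ccccc2)[N:8](C)[CH2:2]1`, has no formal charges.

What is new there is a five-membered ring of one nitrogen and four carbons, with one carbon-carbon double bond in it. C3 now bears the phenyl group and one hydrogen as a drawn stereocentre, C6 is a ring alkene carbon with its hydrogen, and C7 holds the acetyl group on that double bond.

Barriers from the complex of the two partners, in electronic energy, in the gas phase, on geometries optimised at B3LYP-D3(BJ)/def2-SVP. From the separated molecules this step's barrier at M06-2X/def2-TZVP reads -7.5 kcal/mol: the minus sign means that the saddle point lies below them; they first bind to a complex 9.0 kcal/mol below them, and from that complex the barriers here are counted. From M06-2X/def2-TZVP to ωB97M-V/def2-TZVP this step's barrier goes from 1.5 kcal/mol to 0.8 kcal/mol: by -0.7 kcal/mol. The 137 steps of its class computed alike show -0.5 kcal/mol in the median for that change, eight of ten between -0.9 kcal/mol and -0.2 kcal/mol: this step lies inside that span. Add the class's median to a barrier at M06-2X/def2-TZVP: in eight of ten or more of these steps the sum lay within 0.4 kcal/mol of the barrier at ωB97M-V/def2-TZVP; on a next step of the class allow for as much. On this step itself 1.5 kcal/mol with the median added gives 1.0 kcal/mol, 0.2 kcal/mol from the 0.8 kcal/mol at ωB97M-V/def2-TZVP: within that allowance; without the median added the miss is 0.7 kcal/mol; this step is itself among the 137 steps counted.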